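`F[C:3]([CH:7]=[CH2:5])=[CH2:1].C/[N:8]=[CH:9]/c1ccncc1`

The bonds of this step change in a ring of six reacting atoms at the saddle point, C1, C3, C7, C5, N8 and C9, and the labelled reaction names each of them: `F[C:3]([CH:7]=[CH2:5])=[CH2:1].C/[N:8]=[CH:9]/c1ccncc1>>C[N:8]1[CH2:5][CH:7]=[C:3](F)[CH2:1][C@@H:9]1c1ccncc1`. As drawn, from left to right, this step is a hetero-Diels-Alder reaction of a diene with a heterodienophile. In the diene `[CH2:5]=[CH:7][C:3](=[CH2:1])F`, C1 and C5 are the two methylene ends and C3 carries the fluorine. In `C/[N:8]=[CH:9]/c1ccncc1`, N8 carries the methyl group and C9 carries the pyridine ring. C1-C9 and C5-N8 are the new bonds, and the product contains a six-membered ring that holds N8 and C9. On the drawn structures, C3-C7 rises to a double bond, and C1-C3, C7-C5 and C9-N8 each drop to a single bond.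

The saddle point and the minima on both sides were optimised at B3LYP-D3(BJ)/def2-SVP, and every other level named below is a single point on those geometries. How high is the saddle point above the separated molecules? What does each other level give for the same structures, and how far does each barrier stand from the first one? Here the level is B3LYP-D3(BJ)/def2-SVP in the gas phase, energies are told in electronic energy and a barrier is measured from the separated molecules, save where something else is named.

The optimised saddle point carries a barrier of 14.9 kcal/mol above the separated molecules, in electronic energy at B3LYP-D3(BJ)/def2-SVP in the gas phase. A first single point on its geometry yields a barrier of 18.5 kcal/mol above the separated molecules, in electronic energy at M06-2X/6-311+G(d,p)//B3LYP-D3(BJ)/def2-SVP in the gas phase. The second single point yields a barrier of 19.7 kcal/mol above the separated molecules, in electronic energy at ωB97X-D/6-311+G(d,p)//B3LYP-D3(BJ)/def2-SVP in the gas phase. Then comes a barrier of 15.4 kcal/mol above the separated molecules, in electronic energy at PBE0-D3(BJ)/def2-TZVP//B3LYP-D3(BJ)/def2-SVP in the gas phase. The fourth single point brings a barrier of 21.7 kcal/mol above the separated molecules, in electronic energy at ωB97M-V/def2-TZVP//B3LYP-D3(BJ)/def2-SVP in the gas phase.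

What separates the two sides of the drawing, taken in the same sequence of levels? The optimised structures carry a -30.7 kcal/mol reaction energy between the separate, relaxed molecules of the two sides, in electronic energy at B3LYP-D3(BJ)/def2-SVP in the gas phase. The first single point yields a -32.5 kcal/mol reaction energy between the separate, relaxed molecules of the two sides, in electronic energy at M06-2X/6-311+G(d,p)//B3LYP-D3(BJ)/def2-SVP in the gas phase. The second yields a -33.7 kcal/mol reaction energy between the separate, relaxed molecules of the two sides, in electronic energy at ωB97X-D/6-311+G(d,p)//B3LYP-D3(BJ)/def2-SVP in the gas phase. Then comes a -34.4 kcal/mol reaction energy between the separate, relaxed molecules of the two sides, in electronic energy at PBE0-D3(BJ)/def2-TZVP//B3LYP-D3(BJ)/def2-SVP in the gas phase. The fourth brings a -31.6 kcal/mol reaction energy between the separate, relaxed molecules of the two sides, in electronic energy at ωB97M-V/def2-TZVP//B3LYP-D3(BJ)/def2-SVP in the gas phase.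

Each barrier can now be set beside the one from the optimised saddle point. For the first single point, from B3LYP-D3(BJ)/def2-SVP to M06-2X/6-311+G(d,p)//B3LYP-D3(BJ)/def2-SVP the barrier, counted from the separated molecules, rises by 3.6 kcal/mol; both barriers are in electronic energy in the gas phase. For the second, from B3LYP-D3(BJ)/def2-SVP to ωB97X-D/6-311+G(d,p)//B3LYP-D3(BJ)/def2-SVP the barrier, counted from the separated molecules, rises by 4.8 kcal/mol; both barriers are in electronic energy in the gas phase. For the third, from B3LYP-D3(BJ)/def2-SVP to PBE0-D3(BJ)/def2-TZVP//B3LYP-D3(BJ)/def2-SVP the barrier, counted from the separated molecules, moves by 0.5 kcal/mol: the two values count as about the same; both barriers are in electronic energy in the gas phase. For the fourth, from B3LYP-D3(BJ)/def2-SVP to ωB97M-V/def2-TZVP//B3LYP-D3(BJ)/def2-SVP the barrier, counted from the separated molecules, rises by 6.8 kcal/mol; both barriers are in electronic energy in the gas phase.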